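`N#C/[CH:7]=[CH:9]/[CH:6]=[CH2:1].C1CC1[CH:8]=[O:5]>>N#C[C@H:7]1[CH:9]=[CH:6][CH2:1][C@H:8](C2CC2)[O:5]1`

`N#C/[CH:7]=[CH:9]/[CH:6]=[CH2:1].CC(C)[CH:8]=[O:5]>>CC(C)[C@@H:8]1[CH2:1][CH:6]=[CH:9][C@@H:7](C#N)[O:5]1`

Read from left to right, both reactions drawn here are of one class: each is a hetero-Diels-Alder reaction of a diene with a heterodienophile.

The cyclopropyl member and the isopropyl member differ in one group alone, the substituent on C8, which is a cyclopropyl ring in the one and an isopropyl group in the other. C8 is the carbonyl carbon of an aldehyde, with O5 as its oxygen and one hydrogen as its third partner, so the changed group stands directly on a reacting atom that takes up a new bond. The other molecule is the same in both members: an open-chain conjugated diene whose double bonds, C1-C6 and C9-C7, are joined through C6-C9. C1 is a terminal methylene carbon, and C7 carries a cyano group. In both members, C1-C8 forms and C7-O5 forms, and no connection between two atoms breaks. Of the bonds already present, C8-O5 drops to a single bond, C1-C6 drops to a single bond and C9-C7 drops to a single bond, while C6-C9 rises to a double bond. Each product is a six-membered ring of C1, C6, C9, C7, O5 and C8. In it, O5 bridges C7, which keeps the cyano group, and C8, which keeps the group that differs. C1 is now a methylene carbon between C6 and C8. Both products are drawn with a defined configuration at C7 and C8.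

Both kinds of energy rest on the geometries computed at B3LYP-D3(BJ)/def2-SVP, and the harmonic frequencies are computed there too; the numbers compared are barriers at B3LYP-D3(BJ)/def2-SVP in the gas phase; both members' barriers are counted from the separated molecules; at 1.0 kcal/mol or less a gap counts as too close to call; 298.15 K and 1 atm, ideal gas, are the conditions of the free energies; two freely moving molecules have become one body at the saddle point, which trades translation and rotation for vibration, and the free energy counts this trade where the electronic energy does not. Each member's transition state is the exo one; the endo paths are not compared here. In electronic energy the calculation gives 28.2 kcal/mol for the cyclopropyl member and 25.2 kcal/mol for the isopropyl member; the gap is 3.0 kcal/mol, and the lower barrier is the isopropyl member's. In free energy one finds a barrier of 42.6 kcal/mol for the cyclopropyl member and of 40.6 kcal/mol for the isopropyl member: the isopropyl member has the lower one, by 2.0 kcal/mol. Between electronic energy and free energy the two barriers move by +14.4 kcal/mol (the cyclopropyl member) and +15.4 kcal/mol (the isopropyl member); the isopropyl member's barrier less the cyclopropyl member's makes a gap of -3.0 kcal/mol before the change and of -2.0 kcal/mol after, a move of 1.0 kcal/mol. Taking the counted pairs of the class together, 509 pairs of 516 reactions, barriers move by 15.2 kcal/mol in the median, gaps by 0.4 kcal/mol, each taken without its sign; in eight of ten pairs the gap moves by 0.7 kcal/mol at most; where the gap is called in electronic energy, in 357 pairs, the order holds in free energy in 325, turns in none and is too close to call in 32; the count holds this pair too. As for a further pair of this class, take the gap in electronic energy as the estimate of the gap in free energy, usually to within 0.7 kcal/mol; a single barrier is another matter: its median move, 15.2 kcal/mol, is at least twice the gap's, 0.4 kcal/mol; none of these numbers says how accurate the harmonic treatment is. This pair's gap moves by 1.0 kcal/mol, beyond the 0.7 kcal/mol that eight of ten keep; the pair's order holds: the isopropyl member has the lower barrier in electronic energy and in free energy.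

How often such an estimate holds was counted on some computed cases of the class; for further cases it may hold less often.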